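`Fc1ccc([C:4]2=[C:3](Cl)[C:5](=[O:8])[C:1](=[O:6])[O:9]2)cc1>>[O+:6]#[C-:1].Fc1ccc([C:4](=[O:9])[C:3](Cl)=[C:5]=[O:8])cc1`

`Cl[C:3]1=[C:4](C2OCCO2)[O:9][C:1](=[O:6])[C:5]1=[O:8]>>[O+:6]#[C-:1].Cl[C:3]([C:4](C1OCCO1)=[O:9])=[C:5]=[O:8]`

One class holds both reactions shown: taken from left to right as drawn, either one is a loss of carbon monoxide from a furan-2,3-dione to an alpha-oxoketene.

The 4-fluorophenyl member and the 1,3-dioxolan-2-yl member share one labelled core, and the change drawn in that core is the same in each. On the left-hand side stands a single molecule with a five-membered ring of O9, C1, C5, C3 and C4. C1 carries O6, C5 carries O8, C3 carries chlorine, and C3-C4 is drawn as a double bond. On the right-hand side stand two molecules: carbon monoxide, made of C1 and O6, and an open chain in which C4 is joined to C3 and C3 to C5, with O8 at its end. Two bonds break, O9-C1 and C1-C5, and the ring is gone. C1-O6 rises to a triple bond. O9-C4 rises to a double bond, and C5-C3 rises to a double bond. C3-C4 drops to a single bond. No bond on the right-hand side joins two atoms that were unbonded on the left-hand side.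

One group differs between the members: a 4-fluorophenyl group in one, a 1,3-dioxolan-2-yl group in the other. On each side it sits directly on C4, an atom whose bonds change. On the left-hand side C4 is a ring carbon; on the right-hand side it is the carbonyl carbon of the chain. O9, one end of the broken O9-C1, is bonded to C4. Neither C1 nor C5 is bonded to C4.

Only the medium changes; the reaction energies stay electronic and at B3LYP-D3(BJ)/def2-SVP; lower means further towards the negative; at 1.0 kcal/mol or less apart, two reaction energies are too close to call; the structures of reactants and products were optimised once, in the gas phase, and both media use them; both reaction energies are defined alike: the difference between the separate, relaxed molecules of the two sides, with the left-hand side subtracted.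

In the gas phase, 29.0 kcal/mol is computed as the reaction energy of the 4-fluorophenyl member, 20.6 kcal/mol as that of the 1,3-dioxolan-2-yl member; the difference comes to 8.4 kcal/mol, and the lower value belongs to the 1,3-dioxolan-2-yl member.

In a conductor-like polarizable continuum model of toluene the reaction energy of the 4-fluorophenyl member is 30.2 kcal/mol and that of the 1,3-dioxolan-2-yl member 20.2 kcal/mol; the two differ by 10.0 kcal/mol, with the 1,3-dioxolan-2-yl member the lower.

The difference, the 1,3-dioxolan-2-yl member's reaction energy less the 4-fluorophenyl member's, is itself a reaction energy: that of a formal exchange, the 1,3-dioxolan-2-yl member's reaction run forwards and the 4-fluorophenyl member's run backwards.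

The 4-fluorophenyl member's reaction energy shifts by +1.2 kcal/mol between the gas phase and the conductor-like model of toluene; the 1,3-dioxolan-2-yl member's shifts by -0.4 kcal/mol; the difference was -8.4 kcal/mol and becomes -10.0 kcal/mol: a change of 1.6 kcal/mol.

Within the class (341 counted pairs from 235 reactions), a reaction energy shifts by 0.9 kcal/mol in the median, a difference by 0.2 kcal/mol (sizes only); eight in ten differences change by 0.5 kcal/mol at most; 196 pairs can be ranked in the gas phase, and in the conductor-like model of toluene the ranking is unchanged in 190, reversed in none and lost, as too close, in 6; this pair was itself counted.

If a further pair from the class is to be judged, take the difference in the conductor-like model of toluene to be its value in the gas phase: within 0.5 kcal/mol of that value eight times out of ten; the lower member stays the lower in 190 of 196 pairs that can be ranked; for a single reaction energy the median shift is 0.9 kcal/mol, two times the difference's 0.2 kcal/mol or more; agreement between the two settings is counted; the accuracy of the continuum model is a separate matter.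

Held against that rule, this pair's difference changes by 1.6 kcal/mol, outside the rule's 0.5 kcal/mol; in the gas phase as in the conductor-like model of toluene, the lower reaction energy belongs to the 1,3-dioxolan-2-yl member.

How often such an estimate holds was counted on some computed cases of the class; for further cases it may hold less often.

On the same geometries the more reliable ωB97M-V/def2-TZVP gives gas-phase reaction energies of +20.5 kcal/mol for the 4-fluorophenyl member and +14.4 kcal/mol for the 1,3-dioxolan-2-yl member.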